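`COC(=O)C[CH-:5][S@@+:4](C)[C:3](C)(C)[CH3:8]>>COC(=O)C[CH2:5][S:4]C.C[C:3](C)=[CH2:8]`

`C[S@+:4]([CH-:5]C1CC1)[C:3](C)(C)[CH3:8]>>C[S:4][CH2:5]C1CC1.C[C:3](C)=[CH2:8]`

Each of the two reactions drawn here, read from left to right, is an alpha',beta elimination of a free sulfonium ylide over five centres, the ylide carbon taking the beta hydrogen, giving an alkene and a sulfide.

Same in both: the sulfur centre. S4 carries a positive formal charge and three carbon groups: a methyl, a tert-butyl group bonded through C3, and the ylide carbon C5, which has a negative formal charge and one hydrogen. C8 is one of the three methyl carbons of the tert-butyl group, and H8 is one of the hydrogens on C8. The bond changes are also shared by both members: H8-C5 forms, H8-C8 breaks, C3-S4 breaks, and C8-C3 rises to a double bond. S4 keeps its methyl and its bond to C5. The changed group is the substituent on C5, an atom that gains a bond, so the variation sits directly on a reacting atom. In the (methoxycarbonyl)methyl member, that substituent is a methylene joined to C5 and carrying a methyl ester. In the cyclopropyl member, it is attached through a ring carbon. The cyclopropyl group is a ring of three carbons. Both members give isobutene, built from C3, C8 and the remaining tert-butyl carbons. The other product is a methyl sulfide, with C5 now holding the former H8 and keeping its substituent.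

For either member a barrier is the height above the reactant at its lowest located minimum; at 1.0 kcal/mol or less a gap counts as too close to call; both kinds of energy are computed on one set of geometries, optimised at B3LYP-D3(BJ)/def2-SVP, with the harmonic frequencies from there; the level B3LYP-D3(BJ)/def2-SVP and the gas phase apply to every barrier here; for the free energies every molecule counts as an ideal gas at 1 atm and 298.15 K.

The barriers in electronic energy are 10.5 kcal/mol for the (methoxycarbonyl)methyl member and 10.0 kcal/mol for the cyclopropyl member, a gap of 0.5 kcal/mol: too close to call.

For the (methoxycarbonyl)methyl member the barrier in free energy is 9.0 kcal/mol, for the cyclopropyl member it is 7.7 kcal/mol: the two lie 1.3 kcal/mol apart, and the cyclopropyl member has the lower barrier.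

From electronic energy to free energy the (methoxycarbonyl)methyl member's barrier moves by -1.5 kcal/mol and the cyclopropyl member's by -2.3 kcal/mol; taken as the cyclopropyl member's barrier less the (methoxycarbonyl)methyl member's, the gap is -0.5 kcal/mol in electronic energy and -1.3 kcal/mol in free energy, a move of 0.8 kcal/mol.

Among 40 counted pairs that 33 reactions of the class form, the median size of a barrier's move is 2.1 kcal/mol, that of a gap's move 0.4 kcal/mol; 0.8 kcal/mol or less is the move of eight gaps in ten; 24 of the pairs have a gap that is called in electronic energy: in free energy the order is kept in 21 of these, turned round in none and too close to call in 3; the count takes in this pair too.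

When a further pair of the class is taken up, the estimate of the gap in free energy is the gap in electronic energy, to within 0.8 kcal/mol in eight cases of ten; a single barrier is another matter: its median move, 2.1 kcal/mol, is at least twice the gap's, 0.4 kcal/mol; how true the harmonic treatment is lies outside these numbers.

Here the gap moves by 0.8 kcal/mol, which is within the allowance of 0.8 kcal/mol; in electronic energy the two are too close to call; in free energy the cyclopropyl member has the lower barrier.

How often such an estimate holds was counted on some computed cases of the class; for further cases it may hold less often.

On the same geometries the more reliable ωB97M-V/def2-TZVP gives electronic barriers of 20.8 kcal/mol for the (methoxycarbonyl)methyl member and 20.7 kcal/mol for the cyclopropyl member.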